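The question is which bonds change between the labelled atoms in `O=[N+]([O-])[C:5]1=[C:2](Cl)[CH2:6][N:4]=[N:8][CH2:3]1>>O=[N+]([O-])[C:5]([C:2](Cl)=[CH2:6])=[CH2:3].[N:4]#[N:8]`, and what each of these atoms bears on either side of the arrow.

The nitro group stands on C5 and the chlorine atom on C2, the two carbons of the carbon-carbon double bond of the reactant. Next to them stand two methylene groups: C3 is bonded to C5, and C6 is bonded to C2.

The step drawn here, read from left to right, is a retro-Diels-Alder loss of dinitrogen from a 3,6-dihydropyridazine to a diene.

The reactant is a six-membered ring of four carbons and two nitrogens. Going round it, C5 is bonded to C2, C2 to C6, C6 to N4, N4 to N8, N8 to C3, and C3 back to C5. N4 and N8 are joined by a double bond, and each of them bears one methylene carbon and no hydrogen. The nitrogen of the nitro group carries a formal positive charge and one of its oxygens a formal negative charge; these atoms stand outside the bonds that change.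

Two bonds break: C6-N4 and C3-N8, one at each ring nitrogen. Their loss opens the ring and frees N4 and N8 as one molecule, in which N8-N4 rises to a triple bond. In the same step, C6-C2 rises to a double bond, C5-C3 rises to a double bond, and C2-C5 drops to a single bond. No new bond joins atoms that were apart in the reactant. The new carbon compound is an open chain of four carbons with a double bond at each end, and C6 and C3 are now its two methylene ends.

B3LYP-D3(BJ)/def2-SVP, gas phase, for energies, geometries and harmonic frequencies alike; in this class one molecule passes through the saddle point, and both barriers count from the reactant at its lowest located minimum.

Zero-point energy is what a molecule's vibrations keep at absolute zero; a barrier takes in its change from starting point to saddle point.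

The barrier goes from 9.7 kcal/mol in electronic energy to 7.8 kcal/mol with zero-point energy: by -1.9 kcal/mol.

In the 337 reactions counted for this class the median correction is -1.8 kcal/mol, four in five from -2.0 kcal/mol to -1.6 kcal/mol.

A margin of 0.2 kcal/mol around the electronic barrier less 1.8 kcal/mol took in at least four in five of these reactions: keep it for a further reaction.

What the median correction gives here, 7.9 kcal/mol, misses the computed 7.8 kcal/mol by 0.1 kcal/mol: inside the margin.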